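Student: In `C[C:2](=[C:5]=O)/[C:9](C)=[CH:3]/N>>C[C:2]1=[C:9](C)[C@H:3](N)[C:5]1=O`, which bonds have to be made and broken, and how much does the barrier of such a step depend on the kind of calculation?

Tutor: The one bond to be made is C3-C5, and C2-C5, C2-C9 and C9-C3 each change their order. Sorted by what happens to the bonds, this step stands with steps that start from one molecule, from a public data set, recomputed alike, in which likewise a carbon-carbon bond forms, a carbon-carbon single bond becomes a double bond and two carbon-carbon double bonds become single bonds. Membership goes by the changing bonds and by which of them share an atom, not by what else the molecule bears; the largest member has 10 non-hydrogen atoms.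

The reactant is an open chain of four carbons, C5, C2, C9 and C3, with a ketene at one end. C5 carries a doubly bonded oxygen and is doubly bonded to C2, which bears a methyl group. C2 is singly bonded to C9, which bears a second methyl group and is doubly bonded to C3. C3, at the other end of the chain, carries one hydrogen and an amino group. The two chain ends, C3 and C5, are the atoms that join in the new bond C3-C5. In the same step, C2-C5 drops to a single bond, C9-C3 drops to a single bond, and C2-C9 rises to a double bond. The product is a four-membered carbocycle, a cyclobutenone, whose ring double bond is C2-C9. C5 is now its ketone carbon, and C3 is a stereocentre bearing the hydrogen and the amino group.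

Electronic energies in the gas phase, barriers from the minimum at the reactant end of the path; both levels on geometries from B3LYP-D3(BJ)/def2-SVP. Between M06-2X/def2-TZVP and ωB97M-V/def2-TZVP this step's barrier moves by -1.5 kcal/mol: from 25.4 kcal/mol to 23.9 kcal/mol. The 388 steps of its class computed alike show -1.5 kcal/mol in the median for that change, eight of ten between -1.9 kcal/mol and -1.1 kcal/mol: this step lies inside that span. Add the class's median to a barrier at M06-2X/def2-TZVP: in eight of ten or more of these steps the sum lay within 0.4 kcal/mol of the barrier at ωB97M-V/def2-TZVP; on a next step of the class allow for as much. This step's own barriers, 25.4 kcal/mol at M06-2X/def2-TZVP and 23.9 kcal/mol at ωB97M-V/def2-TZVP, differ by 1.5 kcal/mol; the class's median added gives a sum of 23.9 kcal/mol, 0.0 kcal/mol away: within the allowance. This step is one of the 388 steps counted.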